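`c1ccc([CH:6]=[N+:9]=[N-:8])cc1.C[C:4](C)=[S:7]`

On the diazo carbon C6 sit a phenyl group and one hydrogen, and on the thiocarbonyl carbon C4 sit two methyl groups: `c1ccc([CH:6]=[N+:9]=[N-:8])cc1.C[C:4](C)=[S:7]>>C[C:4]1(C)[N:8]=[N:9][C@H:6](c2ccccc2)[S:7]1`. The step drawn here, read from left to right, is a 1,3-dipolar cycloaddition of a diazo compound to a thiocarbonyl group. The diazo unit runs C6, N9, N8, with a formal positive charge on the middle atom N9 and a formal negative charge on the end atom N8. In the partner, C4 is double-bonded to S7. Two bonds form: C6-S7 joins the diazo carbon to sulfur, and N8-C4 joins the end nitrogen to the thiocarbonyl carbon. C6-N9 drops to a single bond, and S7-C4 drops to a single bond. The product `C[C:4]1(C)[N:8]=[N:9][C@H:6](c2ccccc2)[S:7]1` is a ring of five atoms, C4, N8, N9, C6 and S7, with no formal charge on any atom as drawn. Note to self: C6 in the product is a stereocentre, and the drawing gives one configuration. C4 ends up bonded to both methyl groups, to N8 and to S7. The structures are the gas-phase ones throughout, and a solvent model is laid on them in single-point calculations; every barrier is taken from the separated molecules; barriers are told in electronic energy, at B3LYP-D3(BJ)/def2-SVP. This step's barrier is 2.6 kcal/mol in the gas phase and 3.1 kcal/mol in a conductor-like polarizable continuum model of toluene, a shift of +0.5 kcal/mol with the change of medium. Across the 46 steps counted in this class, the barrier shifts by a median of +0.9 kcal/mol, in eight of ten steps by +0.4 kcal/mol to +1.4 kcal/mol; this step belongs to those counted and lies within that span. Turning to a further step of this class, the barrier in the conductor-like model of toluene is estimated as the one in the gas phase plus 0.9 kcal/mol, plus or minus 0.5 kcal/mol, the span's greatest distance from the median; that margin is on the change of medium alone; at 0.5 kcal/mol the margin is over half of the median's 0.9 kcal/mol: the rule says which way the barrier shifts rather than how far. For the step at hand, 2.6 kcal/mol plus 0.9 kcal/mol gives 3.5 kcal/mol; the barrier computed in the conductor-like model of toluene is 3.1 kcal/mol, a distance of 0.4 kcal/mol, inside the margin; with nothing added the gap would be 0.5 kcal/mol.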